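In `CC(=O)[N-:3][N+:6](C)=[CH2:8].FC(F)(F)[C:2]#[CH:1]>>CC(=O)[N:3]1[N:6](C)[CH2:8][CH:1]=[C:2]1C(F)(F)F`, an acetyl group sits on N3, a methyl group on N6 and a trifluoromethyl group on C2. The step drawn here, read from left to right, is a 1,3-dipolar cycloaddition of an azomethine imine to an alkyne. The azomethine imine `[CH2:8]=[N+:6](C)[N-:3]C(C)=O` has a chain of three atoms: N3 bears the formal negative charge, N6 bears the formal positive charge, and C8 is a methylene end joined to N6 by a double bond. The alkyne `[CH:1]#[C:2]C(F)(F)F` is terminal, with one hydrogen on C1 and a triple bond between C1 and C2. Two bonds form: C8-C1 joins the methylene end to the alkyne carbon that bears hydrogen, and N3-C2 joins the acetylated nitrogen to the alkyne carbon that bears the trifluoromethyl group. C8-N6 drops to a single bond, and C1-C2 drops to a double bond. In the product `CC(=O)[N:3]1[C:2](C(F)(F)F)=[CH:1][CH2:8][N:6]1C`, N3, N6, C8, C1 and C2 make up a five-membered ring, and neither nitrogen bears a formal charge. As its zero a barrier has the separated molecules; all barriers rest on electronic energies from B3LYP-D3(BJ)/def2-SVP; nothing was optimised in a solvent model: the gas-phase geometries are kept, and the energy in such a model is computed on them as they are. In a conductor-like polarizable continuum model of acetonitrile this step's barrier is 5.7 kcal/mol; in the SMD (solvation model based on density) continuum model of acetonitrile it is 4.5 kcal/mol: a change of -1.2 kcal/mol. In the class as counted, 207 steps, the median of the shifts is -0.7 kcal/mol, and -1.3 kcal/mol to -0.3 kcal/mol is the span of eight in ten; this step belongs to those counted and lies within that span. Turning to a further step of this class, to get the barrier in the SMD model of acetonitrile, take 0.7 kcal/mol off the one in the conductor-like model of acetonitrile, the margin being 0.6 kcal/mol (so far does the span reach from its median); the margin is on the shift alone, not on how true either model is; at 0.6 kcal/mol the margin is over half of the median's 0.7 kcal/mol: the rule says which way the barrier shifts rather than how far. With this step's own numbers the rule reads 5.7 kcal/mol less 0.7 kcal/mol, or 5.0 kcal/mol; the barrier computed in the SMD model of acetonitrile is 4.5 kcal/mol; the two lie 0.5 kcal/mol apart, inside the margin; without the 0.7 kcal/mol of the rule the gap is 1.2 kcal/mol.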